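`C1CC1[N+:7](=[CH2:2])[O-:6].CO[C:9](C)=[CH2:5]>>CO[C@@:9]1(C)[O:6][N:7](C2CC2)[CH2:2][CH2:5]1`

`C1CC1[N+:7](=[CH2:2])[O-:6].C[C:9](CO)=[CH2:5]>>C[C@:9]1(CO)[O:6][N:7](C2CC2)[CH2:2][CH2:5]1`

The two reactions shown share their class: either one, taken from left to right as drawn, is a 1,3-dipolar cycloaddition of a nitrone to an alkene.

The single change between the two is the group on C9 of the alkene: the methoxy member carries a methoxy group there, the hydroxymethyl member a hydroxymethyl group. On the left-hand side of each reaction stand two molecules. One is the nitrone, with C2 double-bonded to N7, and with O6 and a cyclopropyl ring on N7; N7 carries the positive formal charge and O6 the negative one. The other is the alkene, a methylene end C5 double-bonded to C9, which also bears a methyl group. On the right-hand side of each stands one molecule with a five-membered ring running O6, N7, C2, C5, C9 and back to O6, and with no formal charges. The right-hand side has two bonds that the left-hand side lacks: C2-C5 and O6-C9. No bond is gone outright: C2-N7 drops to a single bond, and C5-C9 drops to a single bond. The changed group sits directly on C9 on both sides, and C9 is an atom whose bonds change. In the methoxy member its oxygen is the atom on C9; in the hydroxymethyl member a carbon is, and the oxygen sits on that carbon.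

Only the kind of energy changes; level and medium stay B3LYP-D3(BJ)/def2-SVP and the gas phase; lower means more negative or less positive, and a lower member is named only where the two differ by more than 1.0 kcal/mol; neither kind of energy has structures of its own: structures and harmonic frequencies are those of B3LYP-D3(BJ)/def2-SVP; for both members the reaction energy is taken between the separate, relaxed molecules of the two sides, right-hand side less left-hand side; zero-point correction means adding, for each molecule, the energy that its harmonic vibrations keep at absolute zero. For the reaction energy in electronic energy the calculation returns -34.1 kcal/mol for the methoxy member and -38.0 kcal/mol for the hydroxymethyl member; the hydroxymethyl member's reaction energy is the lower of the two, by 3.9 kcal/mol. Taken in the zero-point-corrected energy, the reaction energy is -30.3 kcal/mol in the methoxy member's case and -33.4 kcal/mol in the hydroxymethyl member's: the hydroxymethyl member is lower in reaction energy by 3.1 kcal/mol. Run the hydroxymethyl member's reaction forwards and the methoxy member's backwards, on paper: the energy of that exchange is the hydroxymethyl member's reaction energy less the methoxy member's. From electronic energy to the zero-point-corrected energy, +3.8 kcal/mol is the shift of the methoxy member's reaction energy and +4.6 kcal/mol that of the hydroxymethyl member's; the difference reads -3.9 kcal/mol in electronic energy and -3.1 kcal/mol in the zero-point-corrected energy and so changes by 0.8 kcal/mol. In this class, where 542 pairs of 654 reactions are counted, this change of the kind of energy shifts a reaction energy by 4.2 kcal/mol and the difference within a pair by 0.3 kcal/mol, median sizes; in eight pairs out of ten the difference changes by at most 0.5 kcal/mol; of 389 pairs with a lower member in electronic energy, that member is still the lower in the zero-point-corrected energy in 383, the other one in none, and the call is too close in 6; the pairs counted for the class include this pair. Given a further pair from this class, take the difference in the zero-point-corrected energy to be its value in electronic energy: within 0.5 kcal/mol of that value eight times out of ten; of the 389 ranked pairs the ranking survives in 383; one reaction energy alone shifts by 4.2 kcal/mol in the median, at least double the 0.3 kcal/mol of a difference; the 0.5 kcal/mol reflects how the differences scatter, not how accurate the harmonic treatment is. For this pair the rule is off by 0.8 kcal/mol, a miss outside the 0.5 kcal/mol that covers eight pairs in ten; and the hydroxymethyl member keeps the lower reaction energy from electronic energy to the zero-point-corrected energy.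

How often such an estimate holds was counted on some computed cases of the class; for further cases it may hold less often.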